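What has to happen to the bonds in `N[C@@H:9]([CH2:8]O)[CH2:7][O:1]O>>N[C@H:9]([O:1]O)[CH2:7][CH2:8]O`, and what barrier does this step carry?

C7-C8 and C9-O1 have to be made, and C9-C8 and C7-O1 have to be broken. The bonds that change in this step: a carbon-carbon bond forms, a carbon-oxygen bond forms, a carbon-carbon bond breaks and a carbon-oxygen bond breaks; the members of its class, steps that start from one molecule, drawn from two public data sets and recomputed here, share this pattern. For the class it counts which bonds change and which of them share an atom, nothing else in the molecule; no member has more than 10 non-hydrogen atoms.

The reactant is an open chain with no ring in it. Its central carbon, C9, bears an amino group and one hydrogen, is drawn with a defined configuration, and is bonded to two methylene carbons. One of these, C8, carries a hydroxyl group. The other, C7, carries a hydroperoxide group through O1, and the outer oxygen of that group bears a hydrogen. The step makes C8 and O1 exchange their carbons: C8 passes with its hydroxyl group from C9 to C7, and O1 passes with its outer oxygen from C7 to C9. At the saddle point the reacting atoms form a ring of four atoms, which runs C7, O1, C9, C8. New in the product are the bond that joins the two methylene carbons and the bond that joins O1 to C9. C9 now bears the hydroperoxide group beside its amino group and its hydrogen, and the hydroxyl group stands at the end of a two-carbon arm.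

Both barriers count from the minimum at the reactant end of the path, at B3LYP-D3(BJ)/def2-SVP in the gas phase, with geometries and harmonic frequencies of that level; in this class one molecule passes through the saddle point. The zero-point energy is the vibrational energy left at absolute zero; the saddle point's share less the starting point's is added to the electronic barrier. For this step the calculation gives 79.4 kcal/mol in electronic energy and 75.7 kcal/mol with zero-point energy: its correction is -3.7 kcal/mol. 92 steps of the class are counted: their median correction is -4.3 kcal/mol, and four of five run from -5.2 kcal/mol to -3.1 kcal/mol; this step's correction lies inside that range. Taking 4.3 kcal/mol off the electronic barrier of each of these steps gave the one with zero-point energy to within 1.2 kcal/mol in at least four cases in five: the margin to keep. For this step the median correction gives 75.1 kcal/mol, the computed barrier 75.7 kcal/mol: a gap of 0.6 kcal/mol, inside the margin.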